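Which bonds change in `CC(=O)[N-:9][N+:3](C)=[CH2:7].C[C:4](C)=[CH2:8]>>CC(=O)[N:9]1[N:3](C)[CH2:7][C:4](C)(C)[CH2:8]1`, what does each reacting atom carry, and how does the step stand among the members of its class?

The step drawn here, read from left to right, is a 1,3-dipolar cycloaddition of an azomethine imine to an alkene.

Two bonds have to be made: C7-C4 forms and N9-C8 forms. C7-N3 drops to a single bond, and C4-C8 drops to a single bond. Neither pair of atoms comes apart; what is gone in each case is the second bond of a drawn double bond.

Two molecules stand on the left. One is the azomethine imine: N3 carries a formal positive charge, a methyl group and the double bond to the methylene carbon C7, and it is bonded to N9, which carries a formal negative charge and an acetyl group. The other is isobutene, whose double bond joins C4, bearing two methyl groups, to the methylene carbon C8.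

One neutral molecule stands on the right, a pyrazolidine with a five-membered ring of N9, N3, C7, C4 and C8. In it, C4 has four carbon neighbours: C7, C8 and its two methyl groups. N9 has three neighbours: N3, C8 and the carbonyl carbon of the acetyl group.

The geometries come from B3LYP-D3(BJ)/def2-SVP and stay the same at both levels; all energies are electronic energies in the gas phase; each reaction energy is taken between the separate, relaxed molecules of the two sides. The reaction energy of this step is -41.7 kcal/mol at M06-2X/def2-TZVP, -44.0 kcal/mol at ωB97M-V/def2-TZVP, a shift of -2.3 kcal/mol. In this class, with 238 steps counted, the same change of level shifts the reaction energy by -2.9 kcal/mol in the median, by -3.4 kcal/mol to -2.3 kcal/mol in eight of ten; among those counted, this step lies at the upper end of that span. For a further step in this class, the class's rule gives that step's reaction energy at ωB97M-V/def2-TZVP as the one at M06-2X/def2-TZVP less 2.9 kcal/mol; 0.6 kcal/mol is the margin, that span's farthest reach from its median; the margin is on the shift between the two levels alone, not on how accurate either level is. Worked on this step, -41.7 kcal/mol less 2.9 kcal/mol makes -44.6 kcal/mol, where ωB97M-V/def2-TZVP gives -44.0 kcal/mol; the difference, 0.6 kcal/mol, is inside the margin.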